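Let us put the reactant on the board, `C[N:3]1[C:9]#[C:4][O:1][CH2:6]1`, and read off what sits where. It is a ring of five atoms: N3, C9, C4, O1 and C6. N3 carries a methyl group outside the ring and is bonded to C9 on one side and to the methylene carbon C6 on the other. C9 and C4 are drawn with a triple bond between them, inside the ring. O1 links C4 to C6, so C6 is a methylene carbon held between a nitrogen and an oxygen.

Now the product, `C[N:3]=[C:9]=[C:4]=[O+:1][CH2-:6]`. The ring is gone and we have an open chain. The methyl group is still on N3, and the chain runs from N3 through C9 and C4 to O1 and ends at C6. As drawn, O1 bears a formal positive charge and C6 a formal negative charge. Only one bond as drawn has to go: C6-N3 breaks. Everything else is a redistribution of bond order along the chain that stays connected.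

So what do we want to know? How high is the climb for opening this ring? Where on the path does the transition state lie? And does the bonding change in one go or in pieces?

We need conventions on the board. For the bonding, bond orders are Wiberg bond orders in the IAO basis and charges are IAO charges. For the energies, what follows is electronic energy at B3LYP-D3(BJ)/def2-SVP in the gas phase wherever nothing else is named, with each barrier counted from the minimum at the reactant end of the path.

We walk along the path from the reactant end and keep our eyes on the distance between the methylene carbon and the nitrogen. In the calculation, at 26% of the stretch of the path in which the bonds change the electronic energy at B3LYP-D3(BJ)/def2-SVP in the gas phase is 21.3 kcal/mol above the minimum at the reactant end of the path, with C6-N3 at 1.85 Å (bond order 0.66).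

How is the bonding change distributed along the way? On that, along the path the bonds change in one stage. For the breaking bond itself, C6-N3 reaches half of its change at 38% of the stretch of the path in which the bonds change.

Next we look for the top. The computed path says that the transition state comes at 61% of that stretch, and judged by how far the bond changes have come, the transition state is late. For the height of that top the calculation gives a barrier of 32.6 kcal/mol in electronic energy above the minimum at the reactant end of the path at B3LYP-D3(BJ)/def2-SVP in the gas phase. On the same geometries, the second method yields a barrier of 44.0 kcal/mol in electronic energy above the minimum at the reactant end of the path at ωB97M-V/def2-TZVP//B3LYP-D3(BJ)/def2-SVP in the gas phase.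

What remains is the far side of the top. There we ask what is left between C6 and N3, and where the energy stands, once the chain is close to its open form. Near the product end, at 97% of the stretch of the path in which the bonds change the electronic energy at B3LYP-D3(BJ)/def2-SVP in the gas phase is 23.9 kcal/mol above the minimum at the reactant end of the path, with C6-N3 at 2.69 Å (bond order 0.17).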